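`CNC(=O)[CH:4]=[CH2:10].FC(F)(F)[C:6](=[O:7])[O:2][OH:1]`

Student: How high is the barrier of this oxygen transfer, and what happens to that number when the level of theory is changed?

Tutor: Begin with the bonds. The alkene carbons C4 and C10 of `CNC(=O)[CH:4]=[CH2:10]` take up the outer oxygen O1 of the peracid `FC(F)(F)[C:6](=[O:7])[O:2][OH:1]`. C10-O1 forms and C4-O1 forms, which closes the three-membered ring drawn in `CNC(=O)[C@@H:4]1[CH2:10][O:1]1`. O1-O2 breaks, and O1-H1 breaks as well. H1-O7 forms, so the hydrogen ends on what was drawn as the carbonyl oxygen of the peracid. C10-C4 drops to a single bond. Within the carboxyl group the two oxygens exchange their roles: O2-C6 rises to a double bond and C6-O7 drops to a single bond. What leaves is the acid `FC(F)(F)[C:6]([OH:7])=[O:2]`.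

The saddle point and the minima on both sides were optimised at B3LYP-D3(BJ)/def2-SVP in the gas phase. Every other level named below is a single point on those geometries. One convention comes ahead of any energy: unless something else is named, an energy here is an electronic energy at B3LYP-D3(BJ)/def2-SVP in the gas phase, and a barrier is counted from the separated molecules.

Two things are open. By how much does the barrier differ when the energy is taken at another level? And how high is it at each of them?

The shifts come ahead of the barriers, and I take the levels one functional after another. Keeping the basis set of the geometry, set against B3LYP-D3(BJ)/def2-SVP, PBE0-D3(BJ)/def2-SVP//B3LYP-D3(BJ)/def2-SVP raises the barrier, counted from the separated molecules, by 3.7 kcal/mol, both in electronic energy in the gas phase. With the second basis set, set against B3LYP-D3(BJ)/def2-SVP, PBE0-D3(BJ)/def2-TZVP//B3LYP-D3(BJ)/def2-SVP raises the barrier, counted from the separated molecules, by 5.0 kcal/mol, both in electronic energy in the gas phase. Next in the row, set against B3LYP-D3(BJ)/def2-SVP, M06-2X/def2-TZVP//B3LYP-D3(BJ)/def2-SVP raises the barrier, counted from the separated molecules, by 15.9 kcal/mol, both in electronic energy in the gas phase. To close the row, set against B3LYP-D3(BJ)/def2-SVP, ωB97M-V/def2-TZVP//B3LYP-D3(BJ)/def2-SVP raises the barrier, counted from the separated molecules, by 11.9 kcal/mol, both in electronic energy in the gas phase.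

Now the barriers themselves, in the same order. At the geometry's own level the calculation finds a barrier in electronic energy above the separated molecules at B3LYP-D3(BJ)/def2-SVP in the gas phase that comes to 8.9 kcal/mol. The single point that comes next has a barrier in electronic energy above the separated molecules at PBE0-D3(BJ)/def2-SVP//B3LYP-D3(BJ)/def2-SVP in the gas phase that comes to 12.6 kcal/mol. Then there is a barrier in electronic energy above the separated molecules at PBE0-D3(BJ)/def2-TZVP//B3LYP-D3(BJ)/def2-SVP in the gas phase that comes to 13.9 kcal/mol. The fourth entry is a barrier in electronic energy above the separated molecules at M06-2X/def2-TZVP//B3LYP-D3(BJ)/def2-SVP in the gas phase that comes to 24.7 kcal/mol. The fifth is a barrier in electronic energy above the separated molecules at ωB97M-V/def2-TZVP//B3LYP-D3(BJ)/def2-SVP in the gas phase that comes to 20.8 kcal/mol.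

The reaction energies are a separate matter. For the geometry's own level the computed value is a reaction energy of -51.8 kcal/mol in electronic energy between the separate, relaxed molecules of the two sides at B3LYP-D3(BJ)/def2-SVP in the gas phase. After it stands a reaction energy of -57.4 kcal/mol in electronic energy between the separate, relaxed molecules of the two sides at PBE0-D3(BJ)/def2-SVP//B3LYP-D3(BJ)/def2-SVP in the gas phase. Then comes a reaction energy of -54.6 kcal/mol in electronic energy between the separate, relaxed molecules of the two sides at PBE0-D3(BJ)/def2-TZVP//B3LYP-D3(BJ)/def2-SVP in the gas phase. The next single point yields a reaction energy of -57.3 kcal/mol in electronic energy between the separate, relaxed molecules of the two sides at M06-2X/def2-TZVP//B3LYP-D3(BJ)/def2-SVP in the gas phase. The row ends with a reaction energy of -53.5 kcal/mol in electronic energy between the separate, relaxed molecules of the two sides at ωB97M-V/def2-TZVP//B3LYP-D3(BJ)/def2-SVP in the gas phase.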